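`C[C:7]1(C)[CH:6]=[C:2](c2cc(F)cc(F)c2)[CH:4]=[CH:8][S:9]1>>C[C:7](C)=[CH:6]/[C:2](c1cc(F)cc(F)c1)=[CH:4]\[CH:8]=[S:9]`

`C[C:7]1(C)[CH:6]=[C:2](c2ccc([N+](=O)[O-])cc2)[CH:4]=[CH:8][S:9]1>>C[C:7](C)=[CH:6]/[C:2](c1ccc([N+](=O)[O-])cc1)=[CH:4]\[CH:8]=[S:9]`

The two reactions shown share their class: either one, taken from left to right as drawn, is a six-electron ring opening of a 2H-thiopyran, in which the bond from sulfur to the saturated ring carbon breaks, to an open-chain thiocarbonyl compound with a cis middle double bond.

Single change between the two: the aryl group on C2 is 3,5-difluorophenyl in the 3,5-difluorophenyl member and 4-nitrophenyl in the 4-nitrophenyl member. Left-hand side, each member: a six-membered ring of five carbons and one sulfur, with two methyl groups on its saturated carbon. Walking round the ring: S9, C7 with the methyls, C6, C2 with the aryl group, C4, C8, back to S9. Double bonds sit at C6-C2 and C4-C8. Right-hand side, each member: an open chain running C7, C6, C2, C4, C8, S9, with the two methyls at the C7 end and sulfur at the other end. S9-C7 breaks, and that's the ring gone. C7-C6 rises to a double bond. C2-C4 rises to a double bond. S9-C8 rises to a double bond, which gives the thiocarbonyl end. C6-C2 drops to a single bond, and C4-C8 drops to a single bond. Now the changed group: it is attached directly to C2 on each side, and C2 is itself an atom whose bonds change, as it belongs to C6-C2 and C2-C4. In the ring on the left, C7 is two bonds from C2 through C6, and S9 is three bonds from C2 through C4 and C8. The two fluorines of one member and the nitro group of the other stand on the aryl ring, further off.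

One definition serves both members: right-hand side less left-hand side, taken between the reactant and the product, each at its lowest located minimum; neither the kind of energy nor the level changes: each number is an electronic reaction energy at B3LYP-D3(BJ)/def2-SVP; the four numbers rest on the structures optimised in the gas phase; lower means further towards the negative; at 1.0 kcal/mol or less apart, two reaction energies are too close to call.

For the reaction energy in the gas phase the calculation returns 13.2 kcal/mol for the 3,5-difluorophenyl member and 15.4 kcal/mol for the 4-nitrophenyl member, so that the 3,5-difluorophenyl member lies 2.2 kcal/mol lower.

The reaction energies in a conductor-like polarizable continuum model of toluene are 12.5 kcal/mol (the 3,5-difluorophenyl member) and 14.9 kcal/mol (the 4-nitrophenyl member); the 3,5-difluorophenyl member's reaction energy is the lower of the two, by 2.4 kcal/mol.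

The 4-nitrophenyl member's reaction energy less the 3,5-difluorophenyl member's equals the energy of an exchange on paper, in which the 4-nitrophenyl member's reaction runs forwards and the 3,5-difluorophenyl member's backwards.

Putting the conductor-like model of toluene in place of the gas phase shifts the 3,5-difluorophenyl member's reaction energy by -0.7 kcal/mol and the 4-nitrophenyl member's by -0.5 kcal/mol: the difference goes from +2.2 kcal/mol to +2.4 kcal/mol, a change of 0.2 kcal/mol.

In this class, where 222 pairs of 205 reactions are counted, one reaction energy shifts by 0.7 kcal/mol and a pair's difference by 0.3 kcal/mol (median sizes); in eight pairs out of ten the difference changes by 0.6 kcal/mol at most; of 181 pairs with a lower member in the gas phase, that member is still the lower in the conductor-like model of toluene in 177, the other one in none, and the call is too close in 4; this pair was itself counted.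

Given a further pair from this class, no correction is applied: the difference in the gas phase is taken over in the conductor-like model of toluene, and eight times out of ten that misses by 0.6 kcal/mol or less; the lower member stays the lower in 177 of 181 pairs that can be ranked; single reaction energies are shifted at least twice as much, 0.7 kcal/mol against 0.3 kcal/mol in the median; agreement between the two settings is counted; the accuracy of the continuum model is a separate matter.

Held against that rule, this pair's difference changes by 0.2 kcal/mol, within the rule's 0.6 kcal/mol; the 3,5-difluorophenyl member stays the lower member, in the gas phase and in the conductor-like model of toluene.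

How often such an estimate holds was counted on some computed cases of the class; for further cases it may hold less often.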